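In `C[C:6](=[O:8])[SiH2:3]c1ccncc1`, C6 is a carbonyl carbon: it carries a methyl group, a double bond to O8 and a single bond to Si3. These make up an acetyl group on silicon. Si3 also carries two hydrogens and a pyridine ring, joined through the ring carbon opposite the ring nitrogen. O8 is a terminal oxygen, bonded to C6 alone.

What stands on the other side? The product is `C[C:6][O:8][SiH2:3]c1ccncc1`. As drawn, from left to right, this step is a 1,2-shift of silicon from carbon to oxygen in an acylsilane.

Which bonds differ between the two sides? Si3-O8 is new on the product side, and Si3-C6 is gone. Si3 passes from C6 to O8, and C6-O8 drops to a single bond.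

What has become of the reacting atoms? The product is a carbene: C6 has two bonds as drawn, one to the methyl carbon and one to O8, and carries no hydrogen. O8 has two partners, and it links C6 to Si3. On silicon, the oxygen stands where the carbonyl carbon stood in the reactant.

Electronic energies in the gas phase are used throughout; both levels are run on one set of geometries, from B3LYP-D3(BJ)/def2-SVP; each reaction energy is taken between the reactant and the product, each at its lowest located minimum.

From B3LYP-D3(BJ)/def2-SVP to B3LYP-D3(BJ)/def2-TZVP this step's reaction energy goes from 33.1 kcal/mol to 29.5 kcal/mol; the shift is -3.6 kcal/mol.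

Among the 105 steps counted for this class, the median shift is -3.7 kcal/mol and eight of ten fall between -4.2 kcal/mol and -3.3 kcal/mol; this step, one of those counted, lies inside that span.

As to a further step of the class, its reaction energy at B3LYP-D3(BJ)/def2-SVP less 3.7 kcal/mol stands for the one at B3LYP-D3(BJ)/def2-TZVP; 0.5 kcal/mol is the margin, as far as that span reaches from the median; that margin is on the change of level alone.

On this step: 33.1 kcal/mol less 3.7 kcal/mol gives 29.4 kcal/mol, where B3LYP-D3(BJ)/def2-TZVP gives 29.5 kcal/mol, 0.1 kcal/mol away, inside the margin.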